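`C=C/[CH:5]=[CH:1]\[CH:2]=[CH:8]/[CH2:6]C(OC)OC`

H6 sits on C6 in both molecules, `C=C/[CH:5]=[CH:1]\[CH:2]=[CH:8]/[CH2:6]C(OC)OC` and `C=C/[CH:5]=[CH:1]\[CH:2]=[CH:8]/[CH2:6]C(F)(F)F`, and C6 also carries the group that varies: dimethoxymethyl in the one, trifluoromethyl in the other. C6 stands at one end of the chain C6, C8, C2, C1, C5. C5 at the far end takes up H6 and bears a vinyl group, the same in both molecules. In the same step H6-C6 breaks, H6-C5 forms, C6-C8 and C2-C1 each rise to a double bond, and C8-C2 and C1-C5 each drop to a single bond. The varied group stands on an atom that loses a bond.

What should this group do to the barrier? The forecaster pictured C6 carrying some delocalized negative charge at the transition state. It reasoned that the trifluoromethyl group would stabilize that charge and would make H6-C6 easier to stretch. It expected the dimethoxymethyl group to withdraw only mildly and to bring two oxygen lone pairs that might push weakly against C6. The forecaster thought that the freedom of this group would let the reactant relax into a comfortable minimum and that part of it would be given up at the transition state. The forecaster concluded that the trifluoromethyl member would have the lower barrier and that a definite gap would separate the two.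

Energies are given in electronic energy at ωB97M-V/def2-TZVP//B3LYP-D3(BJ)/def2-SVP in the gas phase, unless something else is named, and a barrier is counted from the reactant at its lowest located minimum. On the direction of the effect, the blind forecast that the trifluoromethyl member would have the lower barrier does not hold: the barrier in electronic energy above the reactant at its lowest located minimum at ωB97M-V/def2-TZVP//B3LYP-D3(BJ)/def2-SVP in the gas phase for the trifluoromethyl member, 42.6 kcal/mol, is higher than that for the dimethoxymethyl member, 41.5 kcal/mol. The blind forecast of 2.0 kcal/mol for the gap by which the trifluoromethyl member would lie below the other, both barriers taken in electronic energy above the reactant at its lowest located minimum at ωB97M-V/def2-TZVP//B3LYP-D3(BJ)/def2-SVP in the gas phase, came out 3.1 kcal/mol too large.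

The calculation sets the two barriers side by side: the barrier in electronic energy above the reactant at its lowest located minimum at ωB97M-V/def2-TZVP//B3LYP-D3(BJ)/def2-SVP in the gas phase of the dimethoxymethyl member lies 1.1 kcal/mol below that of the trifluoromethyl member.

What do the two transition states look like? Bond orders are Wiberg bond orders in the IAO basis and charges are IAO charges, at B3LYP-D3(BJ)/def2-SVP. The group stands on C6. The bonds to ask about are H6-C6 and then H6-C5. At the transition state of the dimethoxymethyl member, H6-C6 and H6-C5 are about equally far along, and H6-C6 and H6-C5 are about equally far along at the transition state of the trifluoromethyl member. Along the path as a whole, the transition state is central in both members. The two members are about the same in the share of its change in bond order that H6-C5 has made, the share of its change in bond order that H6-C6 has made, the charge on H6 and the charge on C5, all at the transition state.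

What differs at C6 itself? In the calculation, the charge on C6 at the transition state of the dimethoxymethyl member, -0.22 e, is more positive than that at the transition state of the trifluoromethyl member, -0.26 e.

Where does the step end? The products are `C=C[CH2:5]/[CH:1]=[CH:2]\[CH:8]=[CH:6]\C(OC)OC` and `C=C[CH2:5]/[CH:1]=[CH:2]\[CH:8]=[CH:6]\C(F)(F)F`, in which C6-C8 is drawn double and the group still sits on C6. The reaction energy in electronic energy between the separate, relaxed molecules of the two sides at ωB97M-V/def2-TZVP//B3LYP-D3(BJ)/def2-SVP in the gas phase for the dimethoxymethyl member, 3.4 kcal/mol, is lower than that for the trifluoromethyl member, 5.5 kcal/mol.

The method that supplied the geometries has its own pair of barriers: a 39.3 kcal/mol barrier in electronic energy above the reactant at its lowest located minimum at B3LYP-D3(BJ)/def2-SVP in the gas phase for the dimethoxymethyl member, and a 40.3 kcal/mol barrier in electronic energy above the reactant at its lowest located minimum at B3LYP-D3(BJ)/def2-SVP in the gas phase for the trifluoromethyl member.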